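In the reactant `O=C([C@H]1C=CCO1)C(F)(F)F`, a trifluoroacetyl group sits on a ring carbon that also bears one hydrogen and the ring oxygen. The labelled reaction is `O=C(C(F)(F)F)[C@@H:3]1O[CH2:5][CH:7]=[CH:1]1>>O=C(C(F)(F)F)[c:3]1o[cH:5][cH:7][cH:1]1.[H][H]`. As drawn, from left to right, this step is a loss of dihydrogen from a five-membered ring (a 1,4-elimination across the ring).

The ring of the reactant has five members: C3, the ring oxygen, C5, C7 and C1. C3 is a stereocentre as drawn; its four substituents are H3, the ring oxygen, C1 and the carbonyl carbon of the ketone, whose other neighbour is a trifluoromethyl group. C5 is a methylene carbon bearing H5 and one other hydrogen, and it is bonded to the ring oxygen and to C7. The two reacting carbons flank the ring oxygen, and each of them also stands beside one end of the ring's double bond: C1 beside C3, C7 beside C5. C1 and C7 each bear one hydrogen, and these stay in place, as does the other hydrogen on C5.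

Across the arrow, H3-C3 breaks, C5-H5 breaks, and H3-H5 forms as a new bond. Within the ring, C3-C1 rises to a double bond, C7-C5 rises to a double bond, and C1-C7 drops to a single bond. The ketone, the trifluoromethyl group and the two ring bonds to oxygen stand unchanged on the right-hand side. The drawn structures leave open in what sequence these bonds change. What is new in `O=C([c:3]1[cH:1][cH:7][cH:5]o1)C(F)(F)F` is a furan ring, in which C3 bears the trifluoroacetyl group as its one substituent and C5 a single hydrogen; the other product is `[H][H]`.

B3LYP-D3(BJ)/def2-SVP, gas phase, for energies, geometries and harmonic frequencies alike; in this class one molecule passes through the saddle point, and both barriers count from the reactant at its lowest located minimum. Added here is the change in zero-point energy, the energy that a molecule's vibrations keep even at absolute zero. The barrier goes from 50.4 kcal/mol in electronic energy to 45.6 kcal/mol with zero-point energy: by -4.8 kcal/mol. Four in five of 159 counted reactions of the class show a correction from -5.1 kcal/mol to -4.5 kcal/mol, median -4.6 kcal/mol. Taking 4.6 kcal/mol off the electronic barrier of each of these reactions gave the one with zero-point energy to within 0.5 kcal/mol in at least four cases in five: the margin to keep. Here: 50.4 kcal/mol less 4.6 kcal/mol leaves 45.8 kcal/mol, against 45.6 kcal/mol computed: 0.2 kcal/mol apart, inside the margin.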